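Read the reaction as drawn, `C[CH3:1].C[C:5](C)(C)[N:6]=O>>C[CH:5](C)C.C[CH2:1][N:6]=O`, and the groups at the reacting atoms are plain: C1 bears a methyl group, two hydrogens and H1, C5 bears three methyl groups and N6, and N6 bears a doubly bonded oxygen.

A class here gathers steps in which the same bonds change; in this step a carbon-hydrogen bond forms, a carbon-nitrogen bond forms, a carbon-hydrogen bond breaks and a carbon-nitrogen bond breaks; its fellow members are steps that start from two molecules, from a public data set, recomputed here. In the steps of one class the same bonds change and the same ones share an atom; the members have at most 9 non-hydrogen atoms.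

The first molecule, `C[CH3:1]`, is ethane, and H1 is one of its six hydrogens. The second, `C[C:5](C)(C)[N:6]=O`, is a nitroso compound with a tert-butyl group on nitrogen, and C5, the carbon joined to that nitrogen, carries no hydrogen. Neither molecule carries a formal charge. Two bonds break: C1-H1 in ethane and C5-N6 in the nitroso compound. Two bonds form: C5-H1 and N6-C1. At the saddle point C1, H1, C5 and N6 form a ring of four atoms. The products are isobutane, `C[CH:5](C)C`, with the former H1 now on C5, and nitrosoethane, `C[CH2:1][N:6]=O`, with the nitroso nitrogen N6 now on C1, a methylene carbon that bears the methyl group.

Geometries from B3LYP-D3(BJ)/def2-SVP; on them electronic energies in the gas phase, barriers from the separated molecules.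

This step's barrier is 73.8 kcal/mol at B3LYP/def2-SVP and 67.9 kcal/mol at B3LYP-D3(BJ)/def2-SVP: it moves by -5.9 kcal/mol. Its class, 60 steps computed alike, has a median of -6.4 kcal/mol for that change, with eight of ten from -8.8 kcal/mol to -4.9 kcal/mol: this step lies inside that span. For a next step computed alike expect the barrier at B3LYP-D3(BJ)/def2-SVP within 2.4 kcal/mol of its barrier at B3LYP/def2-SVP plus the class's median: it held in eight of ten or more of these steps. Taken as it is, this step's barrier at B3LYP/def2-SVP misses the one at B3LYP-D3(BJ)/def2-SVP by 5.9 kcal/mol; with the median added it reads 67.4 kcal/mol and misses by 0.5 kcal/mol: within the allowance. This step is itself among the 60 steps counted. B3LYP-D3(BJ)/def2-SVP puts this step's barrier too low: on the same geometries ωB97M-V/def2-TZVP gives 81.3 kcal/mol.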